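`O=[c:9]1[o:7][n:5][c:6](-[c:1]2ccc(-c3ccccc3)o2)[o:2]1`

Let us look at what sits on the reacting atoms as drawn. We have a five-membered ring of C6, O2, C9, O7 and N5. C9 carries a carbonyl oxygen and sits between O2 and O7. N5 is bonded to O7 and to C6. C6 carries a furan ring through C1, and that furan bears a phenyl group on the other carbon next to its ring oxygen. We write the step out: `O=[c:9]1[o:7][n:5][c:6](-[c:1]2ccc(-c3ccccc3)o2)[o:2]1>>O=[C:9]=[O:7].c1ccc(-c2cc[c:1]([N:5]=[C:6]=[O:2])o2)cc1`. As drawn, from left to right, this step is a loss of carbon dioxide from a dioxazolone to an isocyanate (the Lossen type). Comparing the two sides, C1-N5 forms, while C1-C6, N5-O7 and C9-O2 break. C9 leaves with O7 and its carbonyl oxygen as carbon dioxide, and C6 keeps O2 and N5 in the isocyanate.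

What should happen, going by these structures alone? The forecaster reasoned that N5-O7 was the weak link and would stretch first. It reasoned that C1 would begin to slide toward N5 only once that bond was largely broken. C1-C6 would then lengthen late. The forecaster pictured the transition state at roughly the midpoint of the overall change. The forecaster concluded that the shift of C1 and the loss of carbon dioxide would form a distinct second phase, so that the path would run in two stages through a single saddle. The forecaster argued that the oxygen lone pair of the furan would assist the shift and would keep the barrier down.

Now we fix our terms. The level is B3LYP-D3(BJ)/def2-SVP in the gas phase and the energies are given in electronic energy, unless something else is named; a barrier is counted from the minimum at the reactant end of the path. The charges are IAO charges and the bond orders are of Wiberg's kind, in the IAO basis.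

On the climb, our eyes go to N5-O7 and C9-O2. 25% into the stretch of the path in which the bonds change, the electronic energy at B3LYP-D3(BJ)/def2-SVP in the gas phase stands at 37.4 kcal/mol above the minimum at the reactant end of the path; C1-N5 is 2.15 Å long (bond order 0.15), C1-C6 is 1.48 Å long (0.93), N5-O7 is 1.86 Å long (0.49), C9-O2 is 1.86 Å long (0.41).

Where does the transition state lie? The transition state lies at 31% of the stretch of the path in which the bonds change. The blind forecast that the transition state would be central holds: judged by how far the bond changes have come, the transition state is central.

How high is the climb? It comes to a barrier of 38.9 kcal/mol in electronic energy above the minimum at the reactant end of the path at B3LYP-D3(BJ)/def2-SVP in the gas phase. Beside it the calculation sets a barrier of 42.8 kcal/mol in electronic energy above the minimum at the reactant end of the path at ωB97M-V/def2-TZVP//B3LYP-D3(BJ)/def2-SVP in the gas phase. The blind forecast of 30.0 kcal/mol for the barrier in electronic energy above the minimum at the reactant end of the path at B3LYP-D3(BJ)/def2-SVP in the gas phase came out 8.9 kcal/mol too low.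

Do the bonds change together or one after the other? Along the path C9-O2 and N5-O7 change together. We can place the two ring bonds on the stretch: N5-O7 reaches half of its change at 24% of the stretch of the path in which the bonds change, and C9-O2 reaches half of its change at 21% of that stretch. Next we ask about C1-N5. Along the path N5-O7 changes before C1-N5. On the sequence of N5-O7 and C1-C6, the blind forecast that N5-O7 would change before C1-C6 along the path holds: along the path N5-O7 changes before C1-C6. Now the shape of the path as a whole. The forecast that the path would run in two stages does not hold: the path runs in one stage.

We turn now to C1-N5 and C1-C6, the two bonds at the migrating carbon. 98% into the stretch of the path in which the bonds change, the electronic energy at B3LYP-D3(BJ)/def2-SVP in the gas phase stands at 18.3 kcal/mol below the minimum at the reactant end of the path; C1-N5 is 1.41 Å long (bond order 0.96), C1-C6 is 2.01 Å long (0.10), N5-O7 is 2.73 Å long (0.00), C9-O2 is 2.56 Å long (0.01). The point at 98% of that stretch is not the path's end: its energy stands 29.1 kcal/mol above the minimum at the product end of the path. The step as a whole comes with a -47.4 kcal/mol reaction energy in electronic energy between the minima at the two ends of the path at B3LYP-D3(BJ)/def2-SVP in the gas phase.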